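Begin at the reactant end of the path, before any bond has started to change. What do you have on the board? The step as drawn, read from left to right, is `CCC(=O)c1cc[c:2]([O:4]/[C:6](C(F)(F)F)=[N:3]/C)cc1>>CCC(=O)c1cc[c:2]([N:3](C)[C:6](C(F)(F)F)=[O:4])cc1`. The step drawn here, read from left to right, is a Chapman rearrangement.

Take the reactant atom by atom, and keep your eye on the labels. C2 is a carbon of a benzene ring. Directly opposite it, in the para position of that ring, sits a propanoyl group, a ketone with an ethyl chain on its carbonyl carbon. What does C2 carry? It carries O4, joined to it by a single bond. O4 in turn is singly bonded to C6. C6 bears a trifluoromethyl group and is double-bonded to N3, and N3 carries a methyl group. Is N3 bonded to C2 at this end of the path? No: O4 and C6 stand between them, and you can trace the chain C2, O4, C6, N3 along the drawing.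

Now look at the product end. What has changed there? The benzene ring now carries N3 at C2, and O4 has lost its link to the ring. N3 has three carbon neighbours: C2, C6 and the carbon of its methyl group. C6 still bears the trifluoromethyl group, and it now has a double bond to O4. You are looking at an amide, with the nitrogen carrying both the methyl group and the ring.

Which bonds must change to get from one drawing to the other? Go through them one at a time. C2-N3 forms. C2-O4 breaks. O4-C6 rises to a double bond. C6-N3 drops to a single bond. That makes one bond formed and one broken outright, and two that stay in place and change their order.

And what stays as it is? The propanoyl group keeps its place on the ring, the trifluoromethyl group stays on C6, and the methyl group stays on N3. All four reacting atoms are named now, and the path joins these two drawings through one saddle point. How far along the path does that saddle point lie?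

How far a bond has come means the share that it has made of its change in Wiberg bond order between the path's two ends; energies are electronic, at B3LYP-D3(BJ)/def2-SVP, in the gas phase, counted from the minimum at the reactant end of the path. This step's barrier is 41.6 kcal/mol and its reaction energy -18.9 kcal/mol. At the saddle point C2-N3 measures 1.86 Å (bond order 0.49) and C2-O4 measures 1.73 Å (bond order 0.55). On the mean the two forming and breaking bonds have come 47% of their way at the saddle point; the 111 steps of its class computed alike show a median of 46%, eight of ten between 45% and 47%: this step lies at the upper edge of that span, within a point of its end. Cut in two at their median reaction energy, -18.7 kcal/mol, these steps stand so: the more downhill half has its saddle points at a median of 46%, the other half at 46%: within a point of each other: in this class the two halves do not part; this step is of the more downhill half. Three classes, computed alike and ordered by their median reaction energies, each with that median and, behind it, the median of how far the bonds have come at its saddle points: a 1,2-shift of hydrogen in a singlet carbene, 74 steps: -53.6 kcal/mol, 48%; this step's class, 111 steps: -18.7 kcal/mol, 46%; a [1,7]-sigmatropic hydrogen shift, 167 steps: -1.8 kcal/mol, 49%. Within one point of the median of this step's class: there lie eight of ten or more of its steps, and so much a next step of the class has to allow for.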